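`C[CH:3]=[C:5]=O.COC(OC)[CH:1]=[O:4]`

We start with what is drawn. The ketene `C[CH:3]=[C:5]=O` has a methyl group on C3, and C5 stands between C3 and its oxygen. Its partner is an aldehyde, with C1 as the carbonyl carbon and O4 as the carbonyl oxygen. In one member the group on C1 is dimethoxymethyl, `COC([CH:1]=[O:4])OC`; in the other it is 3,5-difluorophenyl, `[O:4]=[CH:1]c1cc(F)cc(F)c1`. Two bonds form, C3-C1 and C5-O4, while C3-C5 and C1-O4 each drop to a single bond. Each product is drawn with a four-membered ring. The group that we change stands directly on C1, an atom that gains a bond.

What should that change do? The forecaster reasoned that the aryl aldehyde would start out conjugated with its ring. It expected that conjugation to be largely given up on the way up. The forecaster thought the two meta fluorines would help the carbonyl carbon, but it judged the net effect of the ring to be a penalty. The dimethoxymethyl aldehyde would have no conjugation to lose, and its acetal carbon should pull inductively on C1. The forecaster concluded that the dimethoxymethyl member would have the lower barrier, and it guessed a size for the gap.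

The level is ωB97M-V/def2-TZVP//B3LYP-D3(BJ)/def2-SVP in the gas phase and the energies are given in electronic energy, unless something else is named; a barrier is counted from the separated molecules. The blind forecast that the dimethoxymethyl member would have the lower barrier holds: the barrier in electronic energy above the separated molecules at ωB97M-V/def2-TZVP//B3LYP-D3(BJ)/def2-SVP in the gas phase for the dimethoxymethyl member, 22.7 kcal/mol, is lower than that for the 3,5-difluorophenyl member, 24.3 kcal/mol. From one member to the other, the barrier in electronic energy above the separated molecules at ωB97M-V/def2-TZVP//B3LYP-D3(BJ)/def2-SVP in the gas phase of the dimethoxymethyl member lies 1.6 kcal/mol below that of the 3,5-difluorophenyl member. As for the size of that gap, the blind forecast of 2.0 kcal/mol for the gap by which the dimethoxymethyl member would lie below the other, both barriers taken in electronic energy above the separated molecules at ωB97M-V/def2-TZVP//B3LYP-D3(BJ)/def2-SVP in the gas phase, came out 0.4 kcal/mol too large, which counts as a hit.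

Now we look inside each transition state, bond by bond. The charges are IAO charges and the bond orders are of Wiberg's kind, in the IAO basis, at B3LYP-D3(BJ)/def2-SVP. On where the saddle point sits along the path, the transition state is early in both members. The change stands on C1, and C3-C1 is the new bond at that atom. Its partner is C5-O4, which closes on the oxygen of the same carbonyl. We take these two bonds in the dimethoxymethyl member, and there C3-C1 and C5-O4 are about equally far along at the transition state of the dimethoxymethyl member. At the transition state of the 3,5-difluorophenyl member, C5-O4 is further along than C3-C1. How evenly do the two bonds change? The synchronicity at the transition state of the 3,5-difluorophenyl member, 0.70, is smaller than that at the transition state of the dimethoxymethyl member, 0.97. Several other measures we can set side by side: the two members are about the same in the mean share of their change in bond order that the two forming bonds have made, the charge on C3 and the charge on C1, all at the transition state.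

Where does the step end? Here the reaction energy in electronic energy between the separate, relaxed molecules of the two sides at ωB97M-V/def2-TZVP//B3LYP-D3(BJ)/def2-SVP in the gas phase for the 3,5-difluorophenyl member, -32.5 kcal/mol, is higher than that for the dimethoxymethyl member, -37.9 kcal/mol.

Now the charges on the reacting atoms. At C5 we find a charge of 0.46 e on C5 at the transition state of the dimethoxymethyl member beside a charge of 0.44 e on C5 at the transition state of the 3,5-difluorophenyl member. The carbonyl oxygen is O4, and the charge on O4 at the transition state of the 3,5-difluorophenyl member, -0.39 e, is more positive than that at the transition state of the dimethoxymethyl member, -0.45 e. Does the charge on O4 at the transition state go along with the barrier?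

In this pair the lower barrier in electronic energy above the separated molecules at ωB97M-V/def2-TZVP//B3LYP-D3(BJ)/def2-SVP in the gas phase goes with the more negative charge on O4 at the transition state.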